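`CO[B:1](OC)[CH2:3]/[CH:7]=[CH:9]/Cl.FC(F)[CH:8]=[O:4]`

Look at what hangs on the reacting atoms. Boron B1 in `CO[B:1](OC)[CH2:3]/[CH:7]=[CH:9]/Cl` carries two methoxy groups and the methylene carbon C3, and the aldehyde `FC(F)[CH:8]=[O:4]` has its carbon C8 bonded to oxygen O4, one hydrogen and a difluoromethyl group. The reaction as drawn is `CO[B:1](OC)[CH2:3]/[CH:7]=[CH:9]/Cl.FC(F)[CH:8]=[O:4]>>CO[B:1](OC)[O:4][C@@H:8](C(F)F)[C@@H:9](Cl)[CH:7]=[CH2:3]`. As drawn, from left to right, this step is an allylboration of an aldehyde.

Take the boron compound along its chain. The three carbons run from C3 through C7 to C9, with a double bond between C7 and C9, drawn trans. C3 has two hydrogens besides its bond to boron, C7 has one hydrogen, and C9, at the end of the chain, carries one hydrogen and a chlorine. Boron has three bonds as drawn, two to the methoxy oxygens and one to C3, and the drawing puts a formal charge on no atom.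

Two bonds form in this step and one breaks. C9-C8 forms, joining the chlorine-bearing carbon to the aldehyde carbon. B1-O4 forms, joining boron to the aldehyde oxygen. C3-B1 breaks, taking boron off the chain at the end opposite the chlorine. Three bonds change order in the same step: C7-C3 rises to a double bond, C9-C7 drops to a single bond, and O4-C8 drops to a single bond. At the saddle point the reacting atoms B1, C3, C7, C9, C8 and O4 form a ring of six atoms, a chair.

In the product C8 and C9 are neighbouring stereocentres: C9 bears the chlorine and a vinyl group, C8 bears the difluoromethyl group and O4, and B1 now carries three oxygens.

Both barriers are electronic energies in the gas phase, counted from the complex of the two partners, on geometries from B3LYP-D3(BJ)/def2-SVP. From the separated molecules this step's barrier at B3LYP-D3(BJ)/def2-SVP reads -0.7 kcal/mol: the minus sign means that the saddle point lies below them; they first bind to a complex 12.0 kcal/mol below them, and from that complex the barriers here are counted. One caution: in a basis of this size each partner borrows the other's basis functions once the two are close, which lowers the complex and the transition state by a few kcal/mol against the separated molecules (basis-set superposition). This step's barrier reads 11.3 kcal/mol at B3LYP-D3(BJ)/def2-SVP and 14.9 kcal/mol at B3LYP-D3(BJ)/def2-TZVP, a move by +3.6 kcal/mol. Of its class 112 steps are computed alike: for them that move has a median of +3.2 kcal/mol, and eight of ten lie between +2.5 kcal/mol and +3.6 kcal/mol: this step lies at the upper edge of that span. What to allow for on a next step of this class computed alike: 0.7 kcal/mol around the barrier at B3LYP-D3(BJ)/def2-SVP with the class's median added, as in eight of ten or more of these steps. For this step too the sum came within the allowance: 14.5 kcal/mol, 0.4 kcal/mol from its barrier at B3LYP-D3(BJ)/def2-TZVP; with nothing added the two barriers lie 3.6 kcal/mol apart; this step is one of the 112 steps counted.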